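Which groups stand at the reacting atoms? The reaction as drawn for the first member is `CC/[CH:9]=[N+:5](/C)[O-:6].C[C:3](C)=[CH:7]C(F)F>>CC[C@H:9]1[N:5](C)[O:6][C@H:7](C(F)F)[C:3]1(C)C`, and the second member is the same with the alkene `C[C:3](C)=[CH:7]C(F)(F)F`. C3 carries two methyl groups. C7 carries a hydrogen and the fluorinated group. On the other partner, C9 carries an ethyl group and a hydrogen, and N5 carries a methyl group and O6.

Which bonds change? C9-C3 and O6-C7 form, so a ring of five atoms closes. C9-N5 and C3-C7 each drop to a single bond.

Where does the one change sit? The difluoromethyl group has a hydrogen where the trifluoromethyl group has a third fluorine. Either group stands on C7, an atom that gains a bond in this step.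

What would the change do from the structures alone? The forecaster reasoned that both groups would withdraw electrons through induction. The trifluoromethyl group was expected to withdraw more strongly than the difluoromethyl group. That stronger pull should bring the frontier orbitals of the alkene closer in energy to those of the nitrone. The forecaster reasoned that the hydrogen of the difluoromethyl group could make a weak contact with the nitrone oxygen. That contact was expected to offset part of the weaker induction. The forecaster judged that the electronic advantage would prevail and would give the trifluoromethyl member the lower barrier by a definite gap.

What follows is electronic energy at ωB97M-V/def2-TZVP on geometries from B3LYP-D3(BJ)/def2-SVP in the gas phase, with each barrier counted from the separated molecules, wherever nothing else is named. The blind forecast that the trifluoromethyl member would have the lower barrier does not hold: the barrier in electronic energy above the separated molecules at ωB97M-V/def2-TZVP//B3LYP-D3(BJ)/def2-SVP in the gas phase for the trifluoromethyl member, 20.0 kcal/mol, is higher than that for the difluoromethyl member, 18.8 kcal/mol. As for the size of the gap, the blind forecast of 1.5 kcal/mol for the gap by which the trifluoromethyl member would lie below the other, both barriers taken in electronic energy above the separated molecules at ωB97M-V/def2-TZVP//B3LYP-D3(BJ)/def2-SVP in the gas phase, came out 2.7 kcal/mol too large.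

What is the difference between the barriers? The barrier in electronic energy above the separated molecules at ωB97M-V/def2-TZVP//B3LYP-D3(BJ)/def2-SVP in the gas phase of the difluoromethyl member lies 1.2 kcal/mol below that of the trifluoromethyl member.

What do the two transition states look like? The bond orders are of Wiberg's kind, in the IAO basis, at B3LYP-D3(BJ)/def2-SVP. The group stands on C7. The bonds to ask about are O6-C7 and then C9-C3. In the optimised structures, the two members are about the same in the C9-C3 distance, the O6-C7 distance, the mean share of their change in bond order that the two forming bonds have made and the synchronicity, all at the transition state. As for the position along the path, the transition state is central in both members.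

Where does the step end? The products are `CC[C@H]1N(C)O[C@H](C(F)F)C1(C)C` and `CC[C@H]1N(C)O[C@H](C(F)(F)F)C1(C)C`. Between the two sides of each reaction, the calculation has this result: the reaction energy in electronic energy between the separate, relaxed molecules of the two sides at ωB97M-V/def2-TZVP//B3LYP-D3(BJ)/def2-SVP in the gas phase for the difluoromethyl member, -30.4 kcal/mol, is lower than that for the trifluoromethyl member, -27.6 kcal/mol.

How do the barriers stand with the method of the geometries? There, the barrier in electronic energy above the separated molecules at B3LYP-D3(BJ)/def2-SVP in the gas phase for the trifluoromethyl member, 12.9 kcal/mol, is higher than that for the difluoromethyl member, 11.7 kcal/mol.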